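The bonds to make and break, read off the labels of `C[S@:8]([CH2:6][CH3:2])=[N:1]S(=O)(=O)CC#N>>[CH2:2]=[CH2:6].C[S:8][NH:1]S(=O)(=O)CC#N`, are one to make, H2-N1, and two to break, H2-C2 and C6-S8. As drawn, from left to right, this step is a syn elimination of a sulfilimine over five centres, the nitrogen taking the beta hydrogen, giving an alkene and a sulfenamide. The left side is a single molecule, a sulfilimine with a methyl group and an ethyl group on its sulfur, S8. The ethyl group supplies both reacting carbons: C6 is its methylene carbon, bonded to S8, and C2 is its methyl carbon, which carries H2. The nitrogen, N1, is drawn double-bonded to S8 and also bears a sulfonyl group. That sulfonyl group ends in a methylene carbon with a cyano group on it. S8 is drawn with a defined configuration on the left and with none on the right. The right side is two molecules. One is ethylene, built from C2 and C6 and their hydrogens, and there the C2-C6 bond rises to a double bond. The other is a sulfenamide that holds S8, N1 and the sulfonyl group. In it, N1 carries the former H2, S8 bears no ethyl group, and the sulfur-nitrogen bond is drawn single. Energies, geometries and harmonic frequencies alike come from B3LYP-D3(BJ)/def2-SVP, gas phase; in this class one molecule becomes two; a reaction energy here is the product side's energy less the reactant side's, taken between the separate, relaxed molecules of the two sides. This step's reaction energy is 4.7 kcal/mol in electronic energy and 1.5 kcal/mol with zero-point energy: a correction of -3.2 kcal/mol. The correction is a change in zero-point energy, the energy that every vibration keeps even at absolute zero: one molecule ends as two, so some vibrations have turned into free motion, and the product side holds less zero-point energy. Across all classes, over 8,144 computed steps in which one molecule becomes two (none larger than 24 non-hydrogen atoms), the corrections have their median at -3.8 kcal/mol; -5.0 kcal/mol to -2.4 kcal/mol holds four in five; for a step whose class is not counted, that gives: electronic reaction energy less 3.8 kcal/mol, margin 1.4 kcal/mol. -2.9 kcal/mol is the median correction of 39 counted steps of this one class; four in five of them lie from -3.1 kcal/mol to -2.3 kcal/mol; this step lies under that range. With the class known, take 2.9 kcal/mol off a further step's electronic reaction energy to get the one with zero-point energy, with a margin of 0.6 kcal/mol (how far that range reaches from its median); it is the correction's spread that the margin measures: how accurate the reaction energy is at this level is another matter. The coarser rule, worked on this step, gives 0.9 kcal/mol where the calculation has 1.5 kcal/mol: 0.6 kcal/mol apart, inside the coarser rule's margin of 1.4 kcal/mol. The class's rule yields 4.7 kcal/mol less 2.9 kcal/mol, that is 1.8 kcal/mol, and leaves 0.3 kcal/mol to the computed 1.5 kcal/mol: inside the class's margin of 0.6 kcal/mol; on this step the class's rule is the closer of the two; a step beyond the end of the class's range that lies nearer the median can still lie inside the class's margin, which is that range's longer side.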